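Notes to self on the ring contraction of `C[c:2]1[n:8][c:3](O)[c:1](C)[o:5]1`. Bonds that have to change: C3-C2 forms, C2-O5 breaks. The whole step with labels is `C[c:2]1[n:8][c:3](O)[c:1](C)[o:5]1>>C[C:2]1=[N:8][C@:3]1(O)[C:1](C)=[O:5]`.

Reading the drawn structures. The reactant is a five-membered ring of C2, N8, C3, C1 and O5, with a methyl group on C2, a hydroxyl group on C3 and a methyl group on C1. Once C2 is joined to C3, those two carbons and N8 make a three-membered ring in the product `C[C:1](=[O:5])[C@@:3]1(O)[N:8]=[C:2]1C`. Once O5 is cut away from C2, it stays attached to C1 alone. C1-O5 rises to a double bond, so C1, its methyl group and O5 end up as an acetyl group hanging on C3. C3-C1 drops to a single bond. C3 now carries four different neighbours: the hydroxyl group, N8, C2 and C1. At the saddle point four of the five labelled atoms form a ring, and a bond that changes in its computed order, though not in the Kekulé drawing, lies outside it.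

The saddle point and the minima on both sides of it were optimised at B3LYP-D3(BJ)/def2-SVP in the gas phase; every other level is a single point on those geometries. Questions I want answered before quoting any number for this step. How high is the barrier at the geometry's own level? What does each of the other levels give for the same saddle point? How far apart are the two ends of the path in energy?

Convention: what follows is electronic energy at B3LYP-D3(BJ)/def2-SVP in the gas phase wherever nothing else is named, with each barrier counted from the minimum at the reactant end of the path.

Barriers, taking the levels one after another: with the saddle point and the minima on both sides kept as optimised at B3LYP-D3(BJ)/def2-SVP, the barrier in electronic energy above the minimum at the reactant end of the path in the gas phase comes to 83.9 kcal/mol at B3LYP-D3(BJ)/def2-SVP, 84.6 kcal/mol at B3LYP/def2-SVP, 85.9 kcal/mol at M06-2X/def2-TZVP and 84.8 kcal/mol at ωB97M-V/def2-TZVP.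

Next the two ends of the path. At the geometry's own level there is a reaction energy in electronic energy between the minima at the two ends of the path at B3LYP-D3(BJ)/def2-SVP in the gas phase that comes to 40.9 kcal/mol. With the dispersion term left out, the same pair of minima has a reaction energy in electronic energy between the minima at the two ends of the path at B3LYP/def2-SVP//B3LYP-D3(BJ)/def2-SVP in the gas phase that comes to 41.4 kcal/mol. The third level in my order yields a reaction energy in electronic energy between the minima at the two ends of the path at M06-2X/def2-TZVP//B3LYP-D3(BJ)/def2-SVP in the gas phase that comes to 37.8 kcal/mol. The fourth yields a reaction energy in electronic energy between the minima at the two ends of the path at ωB97M-V/def2-TZVP//B3LYP-D3(BJ)/def2-SVP in the gas phase that comes to 37.9 kcal/mol.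

Now the shifts of the barrier against the geometry's own level, same order of levels. In electronic energy in the gas phase, the change from B3LYP-D3(BJ)/def2-SVP to B3LYP/def2-SVP//B3LYP-D3(BJ)/def2-SVP moves the barrier, counted from the minimum at the reactant end of the path, by 0.7 kcal/mol, which counts as about the same. In electronic energy in the gas phase, the change from B3LYP-D3(BJ)/def2-SVP to M06-2X/def2-TZVP//B3LYP-D3(BJ)/def2-SVP raises the barrier, counted from the minimum at the reactant end of the path, by 2.0 kcal/mol. In electronic energy in the gas phase, the change from B3LYP-D3(BJ)/def2-SVP to ωB97M-V/def2-TZVP//B3LYP-D3(BJ)/def2-SVP moves the barrier, counted from the minimum at the reactant end of the path, by 0.9 kcal/mol, which counts as about the same.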